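How high is the barrier of the step in which `C=C(C)[CH2:9]O` and `N[C:1](=O)[OH:2]` give `C=C(C)C(O)C(N)=O` and water, and what does its transition state look like?

The forecaster could see the structures, the bonds that change and what was asked; it could see no number of the calculation. Partner A is `C=C(C)[CH2:9]O`, which bears H9 and C9, and partner B is `N[C:1](=O)[OH:2]`, which bears C1 and O2. C9 carries a hydroxyl group and H9, and C1 carries an amino group, a carbonyl oxygen and O2. C9-C1 forms and H9-O2 forms, while C9-H9 breaks and C1-O2 breaks, and the reacting atoms C9, C1, O2 and H9 form a ring of four atoms.

The forecaster reasoned that a four-center array would be poorly aligned for orbital overlap. It pictured H9 migrating roughly sideways and C1 swinging in toward C9. The forecaster thought that the groups on C1 and C9 could relieve none of that geometric penalty. The barrier should lie above what polar additions or six-center transfers would show, with no catalyst at hand. The forecaster reasoned that both breaking bonds were strong and that the process was close to thermoneutral. It concluded that the transition state should be central. The forming C9-C1 bond should still be long at that point, and the C9-H9 bond should already be clearly stretched.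

Energies are given in electronic energy at M06-2X/def2-TZVP//B3LYP-D3(BJ)/def2-SVP in the gas phase, unless something else is named, and a barrier is counted from the separated molecules. The energy budget of the saddle point comes next. The 34.1 kcal/mol of electronic energy to distort partner A, the 47.3 kcal/mol of electronic energy to distort partner B and the electronic interaction energy of -6.5 kcal/mol between them add up to the barrier of 74.9 kcal/mol in electronic energy above the separated molecules at B3LYP-D3(BJ)/def2-SVP in the gas phase. The calculation arrives at a barrier of 81.9 kcal/mol in electronic energy above the separated molecules at M06-2X/def2-TZVP//B3LYP-D3(BJ)/def2-SVP in the gas phase, and the blind forecast of 60.0 kcal/mol for the barrier in electronic energy above the separated molecules at M06-2X/def2-TZVP//B3LYP-D3(BJ)/def2-SVP in the gas phase came out 21.9 kcal/mol too low.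

The optimised structure has a single imaginary frequency of 1683i cm-1, and the path has a single stage. For the new carbon-carbon bond, the path ends with C9-C1 at 1.54 Å at the product end of the path and passes through C9-C1 at 2.09 Å at the transition state. The forecast of 2.10 Å for C9-C1 came out 0.01 Å too long, which counts as a hit. For the carbon-hydrogen bond that breaks, the path opens with C9-H9 at 1.11 Å at the reactant end of the path and passes through C9-H9 at 1.43 Å at the transition state. The forecast of 1.35 Å for C9-H9 came out 0.08 Å too short, which counts as a hit. The saddle point also has H9-O2 at 1.25 Å and C1-O2 at 1.76 Å.

How far has each bond come? The bond orders are of Wiberg's kind, in the IAO basis and the charges are IAO charges, at B3LYP-D3(BJ)/def2-SVP. On the forming side, the bond order of C9-C1 at the transition state, 0.33, and that of H9-O2, 0.37, are about the same. On the breaking side, the bond order of C9-H9 at the transition state, 0.31, is smaller than that of C1-O2, 0.47. For the bonds that form, C9-C1 has made 36% of its change in bond order at the transition state and H9-O2 has made 43% of its change in bond order. For the bonds that break, C9-H9 has made 67% of its change in bond order and C1-O2 has made 58% of its change in bond order. At the transition state, C9-H9 is further along than C9-C1, and at the transition state, C9-H9 is further along than H9-O2. The four forming and breaking bonds have made 51% of their change in bond order on average at the transition state. The blind forecast that the transition state would be central holds: the saddle point is central.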